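`COC(=O)Oc1ccc(/[N:4]=[CH:1]/[C:8](C)=[N+:6]=[N-:9])cc1`

Bonds to make and break between the labelled atoms N4, N9, C1 and C8, straight from this drawing: `COC(=O)Oc1ccc(/[N:4]=[CH:1]/[C:8](C)=[N+:6]=[N-:9])cc1>>COC(=O)Oc1ccc(-[n:4]2[cH:1][c:8](C)[n:6][n:9]2)cc1`.

As drawn, from left to right, this step is a ring closure of an alpha-diazoimine to a 1,2,3-triazole.

Left side: one open-chain molecule, an aryl imine whose carbon end, C1, is joined to C8, the carbon of the diazo group. Right side: also one molecule, a triazole with the aryl ring on nitrogen. Both sides are built from the same atoms, so the two are isomers. The triazole is a five-membered ring with three nitrogens and two carbons.

The one new bond is N4-N9: it closes the ring, joining the imine nitrogen to the terminal nitrogen of the diazo group. The ring runs N4, N9, N6, C8, C1. No link between two atoms is lost outright. N4-C1 and C8-N6 each drop to a single bond, and C1-C8 rises to a double bond. N4 has two bonded neighbours on the left and three on the right.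

Formal charges on the left: plus on N6, minus on N9. The right side is drawn with no formal charges. The left-hand drawing also marks N4-C1 as trans, with the aryl ring and C8 on opposite sides of that double bond.

Substituents: the aryl ring on N4 is para-disubstituted, and its other substituent is a methyl carbonate group, attached through oxygen. The methyl group stands on C8, and the chain's one hydrogen stands on C1.

Throughout this class one molecule becomes another; a reaction energy here is the product side's energy less the reactant side's, taken between the minima at the two ends of the path; the level is B3LYP-D3(BJ)/def2-SVP in the gas phase, for geometries and harmonic frequencies too; each species counts as an ideal gas at 1 atm, 298.15 K. In electronic energy the reaction energy is -21.0 kcal/mol, in free energy -18.1 kcal/mol: this step's correction comes to +2.9 kcal/mol. The number of molecules stays the same, so translation and nearly all rotation carry over: the entropy term alone comes to +1.7 kcal/mol; the rest of the correction, +1.2 kcal/mol, is zero-point energy and thermal enthalpy. Across all classes, over 550 computed steps in which one molecule becomes another (none larger than 23 non-hydrogen atoms), the median correction is +0.7 kcal/mol, four in five from -1.8 kcal/mol to +3.6 kcal/mol; for any such step of a class not counted here: add 0.7 kcal/mol to its electronic reaction energy; margin 2.9 kcal/mol. In this class by itself 38 steps are counted: a median correction of +3.4 kcal/mol, with four in five from +2.9 kcal/mol to +3.9 kcal/mol; the step told here stands at the lower end of that range. Knowing the class sharpens the estimate: add 3.4 kcal/mol to the electronic reaction energy of a further step to reach the one in free energy, margin 0.5 kcal/mol, that range's farthest reach from its median; it is the correction's spread that the margin measures: how accurate the reaction energy is at this level is another matter. For this step the count of molecules alone leads to -20.3 kcal/mol, the calculation to -18.1 kcal/mol: a gap of 2.2 kcal/mol, inside the count's margin of 2.9 kcal/mol. The class's rule on this step: -21.0 kcal/mol plus 3.4 kcal/mol gives -17.6 kcal/mol, 0.5 kcal/mol from the computed -18.1 kcal/mol, inside the class's margin of 0.5 kcal/mol; of the two the class's rule lands nearer.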